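`[CH:6]#[N+:1][NH-:2].COC[C:7](C(=O)OC)=[CH2:8]`

What do these two molecules become when they join, and which bonds does that take?

Start with what sits at the reacting atoms. On the alkene, C7 carries a methyl ester group and a methoxymethyl group, while C8 is an unsubstituted methylene end. On the nitrile imine, C6 and N2 each carry one hydrogen. The whole reaction as drawn is `[CH:6]#[N+:1][NH-:2].COC[C:7](C(=O)OC)=[CH2:8]>>COC[C@:7]1(C(=O)OC)[CH:6]=[N:1][NH:2][CH2:8]1`.

As drawn, from left to right, this step is a 1,3-dipolar cycloaddition of a nitrile imine to an alkene.

The left side holds two separate molecules. The first, `[CH:6]#[N+:1][NH-:2]`, is a chain of three heavy atoms with a triple bond C6-N1; N1 bears a formal plus charge and N2 a formal minus charge. The second, `[CH2:8]=[C:7](COC)C(=O)OC`, has its double bond between C7 and C8. The right side holds one molecule, `COC[C@]1(C(=O)OC)C=NNC1`, which carries no formal charge and contains a ring of five atoms. The members of that ring are the three atoms of the chain and the two alkene carbons.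

Two bonds form: C6-C7 and N2-C8. None breaks. C7-C8 drops to a single bond, and C6-N1 drops to a double bond, the one double bond of the ring. In the product C7 carries no hydrogen and is drawn as a stereocentre with one stated configuration.

Both reaction energies are taken between the separate, relaxed molecules of the two sides, the reactant side's energy being taken off the product side's; the geometries, the harmonic frequencies and the energies all come from one level, B3LYP-D3(BJ)/def2-SVP in the gas phase; in this class two molecules become one.

This step has an electronic reaction energy of -61.6 kcal/mol; with zero-point energy it stands at -55.5 kcal/mol: a correction of +6.1 kcal/mol.

Every vibration keeps some energy even at absolute zero, its zero-point energy; where two molecules join, part of their translation and rotation turns into new vibrations, which add to the product side's zero-point energy.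

Taking every class together, over 22,029 computed steps in which two molecules become one, none larger than 28 non-hydrogen atoms, the middle one of the corrections is +4.5 kcal/mol; four in five stay between +3.4 kcal/mol and +5.6 kcal/mol; a step of an unknown class can go by this: add 4.5 kcal/mol to its electronic reaction energy, give or take 1.1 kcal/mol. That count is mostly of cycloadditions, though, and a whole class of any kind can lie outside its margin.

Narrowed to this class (324 counted steps) the median correction is +5.7 kcal/mol and four in five fall between +4.5 kcal/mol and +6.3 kcal/mol; this step lies inside that range.

For a further step of the class: add 5.7 kcal/mol to its electronic reaction energy to obtain the one with zero-point energy; margin 1.2 kcal/mol (how far that range reaches from its median); the margins told here describe the correction's spread, not the reaction energy's accuracy.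

Here the rule by the count of molecules yields -57.1 kcal/mol and the calculation -55.5 kcal/mol: a gap of 1.6 kcal/mol, outside that rule's margin of 1.1 kcal/mol.

With the class's median instead, -61.6 kcal/mol plus 5.7 kcal/mol makes -55.9 kcal/mol, 0.4 kcal/mol away from the computed -55.5 kcal/mol, inside the class's margin of 1.2 kcal/mol; of the two the class's rule lands nearer.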